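Two small molecules stand at the start of this case. One is the azomethine ylide `C/[N+:7]([CH2-:3])=[CH:9]\c1ccccc1`. Its nitrogen N7 carries a methyl group and a formal positive charge. Of the two other carbons bonded to N7, C3 is a methylene end with the formal negative charge, and C9 carries a phenyl group and one hydrogen. The other is the bromoalkyne `Br[C:5]#[CH:1]`, in which C5 bears the bromine, C1 bears a hydrogen and a triple bond joins the two. Each molecule thus has one end with a substituent and one end without.

Both ends of the ylide must bond to the alkyne, and there are two ways for them to do so. One is drawn as `C/[N+:7]([CH2-:3])=[CH:9]\c1ccccc1.Br[C:5]#[CH:1]>>C[N:7]1[CH2:3][C:5](Br)=[CH:1][C@@H:9]1c1ccccc1`: C9-C1 and C3-C5 form, giving `CN1CC(Br)=C[C@@H]1c1ccccc1`, and this path goes by the name substituted carbon at unsubstituted carbon. The other is drawn as `C/[N+:7]([CH2-:3])=[CH:9]\c1ccccc1.Br[C:5]#[CH:1]>>C[N:7]1[CH2:3][CH:1]=[C:5](Br)[C@@H:9]1c1ccccc1`: C9-C5 and C3-C1 form, giving `C[N:7]1[CH2:3][CH:1]=[C:5](Br)[C@@H:9]1c1ccccc1`, and this path goes by the name substituted carbon at substituted carbon. Each product has a ring of five atoms holding N7, C3, C1, C5 and C9, and the drawing shows C1-C5 as a double bond and C9-N7 as a single bond. On the substituted carbon at substituted carbon path, the bromine-bearing C5 ends up bonded to the phenyl-bearing C9.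

From the structures one would expect the filled orbital of the ylide and the empty orbital of the alkyne to control the pairing. The forecaster reasoned that the phenyl group at C9 would place the large lobe of the filled orbital on C3. It reasoned that the bromine would place the large lobe of the empty orbital on C1. The forecaster argued that matching these lobes would pair C3 with C1 and C9 with C5. The forecaster judged that bromine beside the phenyl group would cut into this electronic match without outweighing it. The forecaster expected that the substituted carbon at substituted carbon path would have the lower barrier.

The level is ωB97M-V/def2-TZVP//B3LYP-D3(BJ)/def2-SVP in the gas phase, the energies are given in electronic energy and a barrier is counted from the separated molecules, unless something else is named. On the barriers of the two paths, the blind forecast that the substituted carbon at substituted carbon path would have the lower barrier does not hold: the barrier in electronic energy above the separated molecules at ωB97M-V/def2-TZVP//B3LYP-D3(BJ)/def2-SVP in the gas phase on the substituted carbon at substituted carbon path, -2.1 kcal/mol, and that on the substituted carbon at unsubstituted carbon path, -2.1 kcal/mol, are about the same.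

What do the two transition states look like? In each, the reacting atoms form a ring of five atoms. By bond order is meant the Wiberg bond order in the IAO basis, at B3LYP-D3(BJ)/def2-SVP. Take the substituted carbon at unsubstituted carbon path, where the new bonds are C9-C1 and C3-C5. C9-C1 stands at 13% of its change in bond order at the transition state of the substituted carbon at unsubstituted carbon path, and C3-C5 stands at 15% of its change in bond order. C3-C5 and C9-C1 are about equally far along at the transition state of the substituted carbon at unsubstituted carbon path. Now the other path, where the new bonds are C9-C5 and C3-C1. C9-C5 stands at 13% of its change in bond order at the transition state of the substituted carbon at substituted carbon path, and C3-C1 stands at 15% of its change in bond order. At the transition state of the substituted carbon at substituted carbon path, C3-C1 and C9-C5 are about equally far along.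

Where along the reaction do these structures lie? The transition state is early in both paths. How do the two paths compare at that point? The two paths are about the same in the mean share of their change in bond order that the two forming bonds have made and the synchronicity, all at the transition state.

The energy gap can now be stated directly. The barrier in electronic energy above the separated molecules at ωB97M-V/def2-TZVP//B3LYP-D3(BJ)/def2-SVP in the gas phase of the substituted carbon at unsubstituted carbon path and that of the substituted carbon at substituted carbon path lie 0.0 kcal/mol apart, which counts as about the same. As for a verdict between the two, the substituted carbon at substituted carbon path and the substituted carbon at unsubstituted carbon path lie too close to name a winner. A second pair of barrier values completes the comparison: the barrier in electronic energy above the separated molecules at B3LYP-D3(BJ)/def2-SVP in the gas phase on the substituted carbon at substituted carbon path, -3.9 kcal/mol, and that on the substituted carbon at unsubstituted carbon path, -3.7 kcal/mol, are about the same.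

Last come the two products, which share one formula and differ in the position of the bromine on the ring. The reaction energy in electronic energy between the separate, relaxed molecules of the two sides at ωB97M-V/def2-TZVP//B3LYP-D3(BJ)/def2-SVP in the gas phase on the substituted carbon at substituted carbon path, -96.4 kcal/mol, and that on the substituted carbon at unsubstituted carbon path, -96.2 kcal/mol, are about the same.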